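Look at the two molecules with me before any energy comes up. The first partner is `C/[N+:4]([CH2-:6])=[CH:5]\C#N`. Its nitrogen N4 carries a formal positive charge and a methyl group, and it sits between two carbons: C6, a methylene end with a formal negative charge, and C5, which bears one hydrogen and a cyano group. The second partner is `CO[C:2](C)=[CH2:3]`. Here C3 is a plain methylene end, while C2 carries both a methyl group and a methoxy group.

What has to happen? The product `CO[C@@:2]1(C)[CH2:6][N:4](C)[C@@H:5](C#N)[CH2:3]1` tells you. C5-C3 forms and C6-C2 forms, and C3-C2 and N4-C5 each drop to a single bond. Count the atoms of the product ring, C2, C6, N4, C5 and C3, and you have a ring of five. So the carbon with the cyano group joins the unsubstituted end of the alkene, and the methylene end of the first partner joins the carbon that holds the methoxy group. The transition state located for this step has the exo shape. Endo and exo go by the alkene's methyl group here, and not by its ether group.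

Now the question for today. How high is the barrier? And is there only one number that answers it? Before you quote anything, fix a convention: what follows is electronic energy at ωB97M-V/def2-TZVP on geometries from B3LYP-D3(BJ)/def2-SVP in the gas phase wherever nothing else is named, with each barrier counted from the separated molecules.

With that convention, the saddle point stands at a barrier of 10.4 kcal/mol in electronic energy above the separated molecules at ωB97M-V/def2-TZVP//B3LYP-D3(BJ)/def2-SVP in the gas phase.

From where else can you count? The two partners form a complex before they react, and that is a second starting point. Counting from it, the computed result is a barrier of 10.4 kcal/mol in electronic energy above the complex of the two partners at ωB97M-V/def2-TZVP//B3LYP-D3(BJ)/def2-SVP in the gas phase.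

And how far apart are the two zeros at the level of the geometry itself? There, counted from the complex of the two partners the barrier in electronic energy at B3LYP-D3(BJ)/def2-SVP in the gas phase is 2.0 kcal/mol higher than counted from the separated molecules. One caution: in a basis of this size each partner borrows the other's basis functions once the two are close, which lowers the complex and the transition state by a few kcal/mol against the separated molecules (basis-set superposition).

Next, keep every geometry fixed and change only the level. What does each one give? Side by side, with the saddle point and the minima on both sides kept as optimised at B3LYP-D3(BJ)/def2-SVP, the barrier in electronic energy above the separated molecules in the gas phase comes to 6.6 kcal/mol at B3LYP-D3(BJ)/def2-SVP, 15.4 kcal/mol at B3LYP/6-31G(d), 7.0 kcal/mol at M06-2X/6-31G(d), 8.5 kcal/mol at ωB97X-D/def2-SVP and 10.4 kcal/mol at ωB97M-V/def2-TZVP.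

You can read the same thing as shifts. To begin, set against B3LYP-D3(BJ)/def2-SVP, B3LYP/6-31G(d)//B3LYP-D3(BJ)/def2-SVP raises the barrier, counted from the separated molecules, by 8.8 kcal/mol, both in electronic energy in the gas phase. Then, set against B3LYP-D3(BJ)/def2-SVP, M06-2X/6-31G(d)//B3LYP-D3(BJ)/def2-SVP moves the barrier, counted from the separated molecules, by 0.4 kcal/mol, which counts as about the same, both in electronic energy in the gas phase. Finally for the levels, set against B3LYP-D3(BJ)/def2-SVP, ωB97X-D/def2-SVP//B3LYP-D3(BJ)/def2-SVP raises the barrier, counted from the separated molecules, by 1.9 kcal/mol, both in electronic energy in the gas phase.

What about the medium? Take toluene, in two continuum models. In one, going from the gas phase to a conductor-like polarizable continuum model of toluene at B3LYP-D3(BJ)/def2-SVP, in electronic energy, raises the barrier, counted from the separated molecules, by 1.5 kcal/mol. In the other, going from the gas phase to the SMD (solvation model based on density) continuum model of toluene at B3LYP-D3(BJ)/def2-SVP, in electronic energy, raises the barrier, counted from the separated molecules, by 1.8 kcal/mol.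

Then acetonitrile, again in two models. In one, going from the gas phase to a conductor-like polarizable continuum model of acetonitrile at B3LYP-D3(BJ)/def2-SVP, in electronic energy, raises the barrier, counted from the separated molecules, by 2.6 kcal/mol. In the other, going from the gas phase to the SMD (solvation model based on density) continuum model of acetonitrile at B3LYP-D3(BJ)/def2-SVP, in electronic energy, raises the barrier, counted from the separated molecules, by 2.7 kcal/mol.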